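`FC(F)(F)[C:6]#[N+:8][O-:4].N#CC[N:5]=[CH2:7]`

A trifluoromethyl group sits on C6, the carbon of the nitrile oxide `[O-:4][N+:8]#[C:6]C(F)(F)F`, and a cyanomethyl group, a methylene carrying a cyano group, sits on N5, the nitrogen of the imine `[CH2:7]=[N:5]CC#N`. The other atom of the imine double bond, C7, is a methylene end with two hydrogens and no further group. In the nitrile oxide, N8 stands between C6 and O4 and bears no group of its own; N8 carries the formal positive charge, and O4, the terminal oxygen, carries the formal negative charge. The step as drawn, with the reacting atoms labelled, is `FC(F)(F)[C:6]#[N+:8][O-:4].N#CC[N:5]=[CH2:7]>>N#CC[N:5]1[C:6](C(F)(F)F)=[N:8][O:4][CH2:7]1`. As drawn, from left to right, this step is a 1,3-dipolar cycloaddition of a nitrile oxide to an imine. Two bonds form, and each joins one molecule to the other. C6-N5 forms between the carbon of the nitrile oxide and the nitrogen of the imine, and O4-C7 forms between the oxygen of the nitrile oxide and the methylene carbon of the imine. No bond breaks. N5-C7 drops to a single bond. C6-N8, a triple bond in the nitrile oxide, stands as a double bond in the product. O4-N8 is drawn as a single bond on both sides of the arrow. The product `N#CC[N:5]1[CH2:7][O:4][N:8]=[C:6]1C(F)(F)F` carries no formal charges. Its five-membered ring runs from N5 through C6, N8, O4 and C7 back to N5. Every atom of the two molecules is kept in it, and no hydrogen moves. The trifluoromethyl group stays on C6, now a ring carbon bonded to N5 and N8. The cyanomethyl group stays on N5, now a ring nitrogen bonded to C6 and C7, and its cyano group stands one methylene away from the ring. C7 lies between N5 and O4 and keeps its two hydrogens. The two substituents of the product stand on neighbouring ring atoms, C6 and N5. At the saddle point the reacting atoms C6, N8, O4, C7 and N5 form a ring of five atoms. The path was followed from the saddle point down to both ends. At B3LYP-D3(BJ)/def2-SVP in the gas phase: electronic energies, counted from the complex of the two partners; a bond's progress is the share made of its change in Wiberg bond order between the path's two ends. The barrier comes to 14.2 kcal/mol, the reaction energy to -33.9 kcal/mol. The saddle point has C6-N5 at 1.96 Å (bond order 0.36) and O4-C7 at 2.66 Å (bond order 0.13). On the mean the two forming bonds have come 23% of their way at the saddle point; the 35 steps of its class computed alike show a median of 24%, eight of ten between 20% and 27%: this step lies inside that span. Of these steps the half with a reaction energy of -33.2 kcal/mol or under has its saddle points at a median of 23%, the other half at 25%: in this class the bonds have come less far at the saddle points of the more downhill steps; this step is of the more downhill half. Three classes computed alike, in the order of their median reaction energies, each with that median and with the median of how far the bonds have come at its saddle points: a Diels-Alder reaction with an alkyne as the dienophile, 78 steps: -54.9 kcal/mol, 29%; this step's class, 35 steps: -33.2 kcal/mol, 24%; a 1,2-shift of silicon from carbon to oxygen in an acylsilane, 50 steps: +32.5 kcal/mol, 56%. On a next step of this step's class allow for 4 points to either side of the class's median: eight of ten or more of its steps lie within that; less far the more downhill that next step is.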